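Which bonds change when this amine meets this imine, and how high is the barrier of the step? Look at the groups as drawn in `NC(N)[NH:9][CH3:8].[NH:5]=[CH2:7]>>NC(N)[NH:9][CH2:7][NH:5][CH3:8]`. In the amine `[CH3:8][NH:9]C(N)N`, N9 carries one hydrogen, the methyl carbon C8 and a carbon that bears two amino groups and one hydrogen. In the imine `[CH2:7]=[NH:5]`, C7 is a methylene carbon with two hydrogens, joined by a double bond to N5, and N5 carries one hydrogen. What is called its class here: steps of two public data sets, computed anew, whose bonds form, break and change in order between the same elements and in the same pattern as this one's.

Now let us go through the step itself. The reacting atoms are C7, N5, C8 and N9, and four bonds among them change. The two amino groups stand on the carbon next to N9, one atom away from the reacting atoms, and that carbon keeps its three nitrogen neighbours and its hydrogen. C8 has three hydrogens, and N9 is its one other neighbour in the amine. C7-N9 forms, joining the amine nitrogen to the methylene carbon of the imine. C8-N5 forms, and this new bond places the methyl carbon on the imine nitrogen. C8-N9 breaks. C7-N5 drops to a single bond. Each of the bonds to hydrogen stays as drawn. At the saddle point the reacting atoms form a ring of four atoms. In the product `[CH3:8][NH:5][CH2:7][NH:9]C(N)N`, the methylene carbon C7 links N9 and N5, N9 bears C7 where it bore the methyl group, and N5 bears the methyl carbon C8 as well as C7 and its hydrogen.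

The geometries come from B3LYP-D3(BJ)/def2-SVP; the barriers, electronic energies in the gas phase, count from the separated molecules. Between M06-2X/def2-TZVP and ωB97M-V/def2-TZVP this step's barrier moves by -0.8 kcal/mol: from 76.6 kcal/mol to 75.8 kcal/mol. Among the 106 steps of its class computed alike the median move is -0.8 kcal/mol; between -1.7 kcal/mol and 0.0 kcal/mol lie eight of ten: this step lies inside that span. What to allow for on a next step of this class computed alike: 0.9 kcal/mol around the barrier at M06-2X/def2-TZVP with the class's median added, as in eight of ten or more of these steps. On this step itself 76.6 kcal/mol with the median added gives 75.8 kcal/mol, 0.0 kcal/mol from the 75.8 kcal/mol at ωB97M-V/def2-TZVP: within that allowance; without the median added the miss is 0.8 kcal/mol; this step is one of the 106 steps counted.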